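`CC(C)/[CH:8]=[S+:6]/[O-:5].C[C:4]#[C:7]C=O`

Groups first. C8 carries an isopropyl group and a hydrogen and is double-bonded to S6, which carries O5. S6 is drawn with the formal positive charge and O5 with the negative one. In the alkyne, C4 carries a methyl group and C7 carries the aldehyde group. As drawn: `CC(C)/[CH:8]=[S+:6]/[O-:5].C[C:4]#[C:7]C=O>>CC(C)[C@@H:8]1[S:6][O:5][C:7](C=O)=[C:4]1C`.

As drawn, from left to right, this step is a 1,3-dipolar cycloaddition of a sulfine (a thiocarbonyl oxide) to an alkyne.

The new bonds are C8-C4 and O5-C7. C8-S6 drops to a single bond and C4-C7 drops to a double bond. The product ring holds five atoms: C8, S6, O5, C7 and C4. C7 keeps the aldehyde group and C4 keeps the methyl group.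

How hard should this be from the structures alone? The forecaster reasoned that the sulfine would be only a moderately good dipole. It reasoned that the polarized sulfur-oxygen bond would offset part of the dipolar character. The isopropyl group on C8 should add some cost as that carbon leaves its double bond. The aldehyde group should lower the barrier compared with an unactivated alkyne. The methyl group on C4 should raise it slightly.

For the overall energy, two pi bonds would be traded for two sigma bonds. The forecaster pictured a strong carbon-carbon bond and a weaker oxygen-carbon bond beside a weak sulfur-oxygen single bond. The new ring should cost some energy. The forecaster expected a clearly downhill step.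

Time to put an energy on it. What follows is electronic energy at ωB97M-V/def2-TZVP on geometries from B3LYP-D3(BJ)/def2-SVP in the gas phase wherever nothing else is named, with each barrier counted from the separated molecules. For the saddle point the calculation finds a barrier in electronic energy above the separated molecules at ωB97M-V/def2-TZVP//B3LYP-D3(BJ)/def2-SVP in the gas phase that comes to 21.2 kcal/mol. The blind forecast of 18.0 kcal/mol for the barrier in electronic energy above the separated molecules at ωB97M-V/def2-TZVP//B3LYP-D3(BJ)/def2-SVP in the gas phase came out 3.2 kcal/mol too low.

Zero-point energy is the vibrational energy a molecule keeps even in its lowest state. Going from electronic energy to electronic energy with zero-point energy at B3LYP-D3(BJ)/def2-SVP in the gas phase raises the barrier, counted from the separated molecules, by 1.6 kcal/mol. Enthalpy comes next, and the step has a barrier in enthalpy above the separated molecules at ωB97M-V/def2-TZVP//B3LYP-D3(BJ)/def2-SVP in the gas phase that comes to 22.0 kcal/mol.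

Free energy is the next kind, and the harmonic treatment gives a barrier in free energy (harmonic, 1 atm) above the separated molecules at ωB97M-V/def2-TZVP//B3LYP-D3(BJ)/def2-SVP in the gas phase that comes to 36.5 kcal/mol. With the low modes after Grimme, the step has a barrier in free energy (low modes after Grimme, 1 atm) above the separated molecules at ωB97M-V/def2-TZVP//B3LYP-D3(BJ)/def2-SVP in the gas phase that comes to 36.7 kcal/mol. Changing the standard state gives a barrier in free energy (harmonic, 1 M) above the separated molecules at ωB97M-V/def2-TZVP//B3LYP-D3(BJ)/def2-SVP in the gas phase that comes to 34.6 kcal/mol. The last combination is a barrier in free energy (low modes after Grimme, 1 M) above the separated molecules at ωB97M-V/def2-TZVP//B3LYP-D3(BJ)/def2-SVP in the gas phase that comes to 34.8 kcal/mol.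

Now where the step leads. The step ends with a reaction energy in electronic energy between the separate, relaxed molecules of the two sides at ωB97M-V/def2-TZVP//B3LYP-D3(BJ)/def2-SVP in the gas phase that comes to -53.4 kcal/mol. The blind forecast of -35.0 kcal/mol for the reaction energy in electronic energy between the separate, relaxed molecules of the two sides at ωB97M-V/def2-TZVP//B3LYP-D3(BJ)/def2-SVP in the gas phase came out 18.4 kcal/mol too high. The path shows a reaction energy in electronic energy between the minima at the two ends of the path at ωB97M-V/def2-TZVP//B3LYP-D3(BJ)/def2-SVP in the gas phase that comes to -50.0 kcal/mol. The step also has a reaction energy in electronic energy between the minima at the two ends of the path at B3LYP-D3(BJ)/def2-SVP in the gas phase that comes to -60.5 kcal/mol.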